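Let us begin at the one spot that changes: a single carbon of the benzene ring, where four groups are tried in turn, namely trifluoroacetyl, ethyl, methyl and acetyl. We put the trifluoroacetyl case on the board: `O=C(c1cccc([C:7]#[N+:6][S-:2])c1)C(F)(F)F.[CH2:3]=[CH2:8]>>O=C(c1cccc([C:7]2=[N:6][S:2][CH2:8][CH2:3]2)c1)C(F)(F)F`. The ethyl compound, `CCc1cccc(C#[N+][S-])c1`, the methyl compound, `Cc1cccc(C#[N+][S-])c1`, and the acetyl compound, `CC(=O)c1cccc(C#[N+][S-])c1`, carry the same three-atom unit of carbon, nitrogen and sulfur on the ring. Each of them meets ethylene, `C=C`.

What do we draw in all four? C7-C3 forms and S2-C8 forms, two new bonds, one at each end of the three-atom unit. C3-C8 drops to a single bond. C7-N6 is drawn triple on the left of the arrow and double on the right. Each product, such as `O=C(c1cccc(C2=NSCC2)c1)C(F)(F)F`, holds a new five-membered ring with nitrogen and sulfur side by side.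

Now, where is the group that varies? It stands meta to the ring carbon bearing C7, with one ring carbon between the two. It lies outside the new ring and is bonded to none of the reacting atoms. The board splits into two pairs. In the trifluoroacetyl and acetyl members, a carbonyl carbon is bonded to the benzene ring, and these two differ by three fluorines in place of three hydrogens. In the ethyl and methyl members, a saturated carbon is bonded to the benzene ring, and these two differ by one methylene unit.

Three questions stand open. How high is the barrier for each group? Does the energy of the whole reaction move from member to member? And what do the distances and the charges look like at the saddle point?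

Let us fix our terms for the climb: the level is ωB97M-V/def2-TZVP//B3LYP-D3(BJ)/def2-SVP in the gas phase and the energies are given in electronic energy, unless something else is named; a barrier is counted from the separated molecules. We set a carbonyl member beside a saturated one: the barrier in electronic energy above the separated molecules at ωB97M-V/def2-TZVP//B3LYP-D3(BJ)/def2-SVP in the gas phase for the trifluoroacetyl member, 6.9 kcal/mol, is lower than that for the ethyl member, 8.3 kcal/mol. Inside the saturated pair, the barrier in electronic energy above the separated molecules at ωB97M-V/def2-TZVP//B3LYP-D3(BJ)/def2-SVP in the gas phase for the ethyl member, 8.3 kcal/mol, and that for the methyl member, 8.3 kcal/mol, are about the same. Now across to the other carbonyl member: the barrier in electronic energy above the separated molecules at ωB97M-V/def2-TZVP//B3LYP-D3(BJ)/def2-SVP in the gas phase for the methyl member, 8.3 kcal/mol, and that for the acetyl member, 7.7 kcal/mol, are about the same. Across all four we write down a range of 1.4 kcal/mol between the lowest and the highest value of the barrier in electronic energy above the separated molecules at ωB97M-V/def2-TZVP//B3LYP-D3(BJ)/def2-SVP in the gas phase in the series. A second count offers a range of 1.4 kcal/mol between the lowest and the highest value of the barrier in electronic energy above the separated molecules at B3LYP-D3(BJ)/def2-SVP in the gas phase in the series.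

We turn to the far side of the arrow. Does the energy of the whole reaction move from member to member? In rising order of the reaction energy in electronic energy between the separate, relaxed molecules of the two sides at ωB97M-V/def2-TZVP//B3LYP-D3(BJ)/def2-SVP in the gas phase: the trifluoroacetyl member, -55.8 kcal/mol; the acetyl member, -54.3 kcal/mol; the ethyl member, -52.6 kcal/mol, and the methyl member, -52.6 kcal/mol, about the same.

Next, the saddle point itself, and again we agree on terms: charges are IAO charges and bond orders are Wiberg bond orders in the IAO basis, at B3LYP-D3(BJ)/def2-SVP. Where on the path does it stand? The transition state is early in all four members. What are the two forming distances in each case? For the carbonyl pair the optimised structures have C7-C3 at 2.29 Å and S2-C8 at 2.77 Å at the transition state of the trifluoroacetyl member, and beside that C7-C3 at 2.29 Å and S2-C8 at 2.76 Å at the transition state of the acetyl member. For the saturated pair they have C7-C3 at 2.27 Å and S2-C8 at 2.75 Å at the transition state of the ethyl member, and beside that C7-C3 at 2.27 Å and S2-C8 at 2.75 Å at the transition state of the methyl member.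

And the atoms? We read down the column for sulfur, with the carbonyl pair at the top: the calculation has S2 with a charge of 0.05 e at the transition state of the trifluoroacetyl member and S2 with a charge of 0.04 e at the transition state of the acetyl member. Beneath them we write S2 with a charge of 0.03 e at the transition state of the ethyl member and S2 with a charge of 0.03 e at the transition state of the methyl member. The column for the carbon of the three-atom unit holds C7 with a charge of 0.10 e at the transition state of the trifluoroacetyl member and C7 with a charge of 0.10 e at the transition state of the acetyl member. It goes on with C7 with a charge of 0.11 e at the transition state of the ethyl member and C7 with a charge of 0.11 e at the transition state of the methyl member. On the ethylene side we find C3 with a charge of -0.31 e at the transition state of the trifluoroacetyl member and C8 with a charge of -0.27 e. Beside these stand C3 with a charge of -0.31 e at the transition state of the ethyl member and C8 with a charge of -0.27 e.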